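`CC[n:5]1[n:7][c:2](-c2ccncc2)[o:1][c:3]1=O`

A pyridine ring sits on C2 and an ethyl group sits on N5 in the reactant `CC[n:5]1[n:7][c:2](-c2ccncc2)[o:1][c:3]1=O`. C3 carries a carbonyl oxygen and stands between N5 and O1. N7 carries no group of its own and links N5 to C2, while O1 links C2 to C3. The ring with the carbonyl has five members: two carbons, two nitrogens and one oxygen. With labels on the reacting atoms, the step is drawn as `CC[n:5]1[n:7][c:2](-c2ccncc2)[o:1][c:3]1=O>>CC[N-:5][N+:7]#[C:2]c1ccncc1.O=[C:3]=[O:1]`. The step drawn here, read from left to right, is a loss of carbon dioxide from a 1,3,4-oxadiazol-2(3H)-one to a nitrile imine.

Two bonds break as drawn, C2-O1 and N5-C3, so the ring is cut at two places. Of these, C2-O1 stands next to the pyridine ring and N5-C3 next to the ethyl group. C3 keeps O1 and its carbonyl oxygen, and these three atoms leave as `O=[C:3]=[O:1]`, in which C3-O1 rises to a double bond. The other fragment is `CC[N-:5][N+:7]#[C:2]c1ccncc1`: the ethyl group stays on N5, the pyridine ring stays on C2, N5 bears a formal negative charge, N7 bears a formal positive charge, and C2 and N7 are joined by a triple bond.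

From here on, energies are given in electronic energy at B3LYP-D3(BJ)/def2-SVP in the gas phase and a barrier is counted from the minimum at the reactant end of the path, unless something else is named. The bond orders are of Wiberg's kind, in the IAO basis. The two bonds to watch are C2-O1 and N5-C3: once 2% of the stretch of the path in which the bonds change lies behind, the electronic energy at B3LYP-D3(BJ)/def2-SVP in the gas phase has come to 13.3 kcal/mol above the minimum at the reactant end of the path; C2-O1 measures 1.51 Å (bond order 0.95), N5-C3 measures 1.39 Å (1.10).

Where does the transition state lie? The transition state is reached at 55% of the stretch of the path in which the bonds change. The atoms to look at there are again those of C2-O1 and N5-C3: once 55% of the stretch of the path in which the bonds change lies behind, the electronic energy at B3LYP-D3(BJ)/def2-SVP in the gas phase has come to 55.5 kcal/mol above the minimum at the reactant end of the path; C2-O1 measures 2.46 Å (bond order 0.12), N5-C3 measures 1.68 Å (0.60). At 55% of that stretch the path is not yet at its end: the energy there lies 13.2 kcal/mol above the minimum at the product end of the path. The step as a whole has a reaction energy that comes to 42.3 kcal/mol in electronic energy between the minima at the two ends of the path at B3LYP-D3(BJ)/def2-SVP in the gas phase.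

How high is the barrier of this step? The calculation gives a barrier of 55.5 kcal/mol in electronic energy above the minimum at the reactant end of the path at B3LYP-D3(BJ)/def2-SVP in the gas phase. Beside it stands a barrier of 62.0 kcal/mol in electronic energy above the minimum at the reactant end of the path at ωB97M-V/def2-TZVP//B3LYP-D3(BJ)/def2-SVP in the gas phase.

How far have the two breaking bonds come at the transition state? At the transition state the two breaking bonds stand, on average, at 69% of their change in bond order; under 40% counts as early and over 60% as late, so it is late; the per cent of the stretch measures something else, the place on the way.

Which of the two has come further there? At the transition state, C2-O1 is further along than N5-C3.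

And do C2-O1 and N5-C3 change together or one after the other? Along the path N5-C3 lags behind C2-O1. C2-O1 has made half of its change by 28% of the stretch of the path in which the bonds change, and N5-C3 has made half of its change by 56% of that stretch. Along the path the bonds change in one stage.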